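What can be read off the drawing alone? The ketene `O=[C:9]=[CH:5]Br` carries a bromine on C5, and C5 is double-bonded to C9, the carbon that also holds the carbonyl oxygen. The aldehyde `FC(F)(F)[CH:7]=[O:3]` carries a trifluoromethyl group on C7, and C7 is double-bonded to O3. So the bromine stands on one reacting carbon and the trifluoromethyl group on the other, and these two carbons are a pair that must join.

What has to change? C5-C7 forms and C9-O3 forms, while C5-C9 drops to a single bond and C7-O3 drops to a single bond. The product is a four-membered lactone ring, with the bromine and the trifluoromethyl group on neighbouring ring carbons.

Where, then, is the fork, if both paths make the same bonds? One path ends in the cis lactone `O=[C:9]1[O:3][C@@H:7](C(F)(F)F)[C@H:5]1Br`, the other in the trans lactone `O=[C:9]1[O:3][C@@H:7](C(F)(F)F)[C@@H:5]1Br`. The list of bonds is common to both, and the two products part at the arrangement around C5.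

Can the structures alone tell the two barriers apart? The forecaster pictured a crossed approach of the two molecules. It reasoned that the trans lactone path would force the bromine toward the trifluoromethyl group during that approach. It thought that the cis lactone path would keep the two groups apart until the ring had nearly closed. The forecaster expected that the cis lactone path would have the lower barrier.

What follows is electronic energy at ωB97M-V/def2-TZVP on geometries from B3LYP-D3(BJ)/def2-SVP in the gas phase wherever nothing else is named, with each barrier counted from the separated molecules. The blind forecast that the cis lactone path would have the lower barrier does not hold: the barrier in electronic energy above the separated molecules at ωB97M-V/def2-TZVP//B3LYP-D3(BJ)/def2-SVP in the gas phase on the cis lactone path, 16.7 kcal/mol, and that on the trans lactone path, 16.8 kcal/mol, are about the same.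

How wide is the gap, exactly? The barrier in electronic energy above the separated molecules at ωB97M-V/def2-TZVP//B3LYP-D3(BJ)/def2-SVP in the gas phase of the trans lactone path and that of the cis lactone path lie 0.1 kcal/mol apart, which counts as about the same. Can either path be named on these energies? The cis lactone path and the trans lactone path lie too close to name a winner.

The two saddle points still have to be examined, one question at a time, and the yardstick has to be stated at the outset: the bond orders are of Wiberg's kind, in the IAO basis and the charges are IAO charges, at B3LYP-D3(BJ)/def2-SVP. Where on the path do the saddle points stand? The transition state is early in both paths.

What do the new bonds look like across the pair? One new bond joins C5 to C7. Here, C5-C7 at the transition state of the cis lactone path, 2.06 Å, is shorter than that bond at the transition state of the trans lactone path, 2.10 Å. The other joins O3 to the ketene carbon C9. For this one, C9-O3 at the transition state of the cis lactone path, 2.12 Å, is longer than that bond at the transition state of the trans lactone path, 2.04 Å. And within the cis lactone path, which of its two bonds has come further? C5-C7 is further along than C9-O3 at the transition state of the cis lactone path.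

Does the charge on the carbon atoms separate the paths? The two paths are about the same in the charge on C5, the charge on C9 and the charge on C7, all at the transition state. The oxygen remains to be checked. The calculation has O3 with a charge of -0.47 e at the transition state of the cis lactone path and O3 with a charge of -0.45 e at the transition state of the trans lactone path.

What of the finished lactones themselves? The reaction energy in electronic energy between the separate, relaxed molecules of the two sides at ωB97M-V/def2-TZVP//B3LYP-D3(BJ)/def2-SVP in the gas phase on the cis lactone path, -38.8 kcal/mol, is higher than that on the trans lactone path, -40.9 kcal/mol.

One question is left: what barriers does the level used for the geometries give on its own? The barrier in electronic energy above the separated molecules at B3LYP-D3(BJ)/def2-SVP in the gas phase on the cis lactone path, 13.4 kcal/mol, and that on the trans lactone path, 13.3 kcal/mol, are about the same.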